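Which bonds change in the step `COC(=O)[C@H]1[C@H](C(F)(F)F)[C@@H:4]2[C:2](=O)[O:5][C@H:8]1[CH:3]=[CH:1]2>>O=[C:2]=[O:5].COC(=O)[C@H]1[C@H](C(F)(F)F)[CH:4]=[CH:1][CH:3]=[CH:8]1`, and what barrier does the calculation give for it? The step drawn here, read from left to right, is a retro-Diels-Alder loss of carbon dioxide from the bicyclic adduct of a 2-pyrone and an alkene. C4 and C8 are the two bridgeheads of the bicycle, and each carries one hydrogen. C4 is bonded to C2, the carbonyl carbon of the lactone, to the alkene carbon C1, and to the ring carbon that bears the trifluoromethyl group. C8 is bonded to the lactone oxygen O5, to the alkene carbon C3, and to the ring carbon that bears the methyl ester group. Those two substituted carbons are bonded to each other and make up one of the three two-atom bridges; C2 with O5 and C1 with C3 make up the others. Any two of the bridges close a ring of six atoms. The C4-C2 bond breaks and the C8-O5 bond breaks. C2 leaves with O5 and its carbonyl oxygen as carbon dioxide, and O5-C2 rises to a double bond. C1-C3 drops to a single bond. C4-C1 rises to a double bond, and C3-C8 rises to a double bond. The carbocycle left behind is a six-membered ring with two conjugated double bonds, in which C4 and C8 are now alkene carbons, each bearing its hydrogen. Gas phase, electronic energies, barriers from the reactant at its lowest located minimum; the geometries come from B3LYP-D3(BJ)/def2-SVP. This step's barrier reads 33.2 kcal/mol at B3LYP/def2-SVP and 32.9 kcal/mol at B3LYP-D3(BJ)/def2-SVP, a move by -0.3 kcal/mol. For that change the class's median is -0.3 kcal/mol over 244 steps computed alike; eight of ten lie between -0.7 kcal/mol and +0.2 kcal/mol; this step lies inside that span. From B3LYP/def2-SVP to B3LYP-D3(BJ)/def2-SVP the class hardly moves in the median, by -0.3 kcal/mol; a next step of this class computed alike is best given the allowance: 0.5 kcal/mol around its barrier at B3LYP/def2-SVP with the median added, which held for eight of ten or more of the counted steps. Left as it stands, this step's 33.2 kcal/mol at B3LYP/def2-SVP lies 0.3 kcal/mol from its barrier at B3LYP-D3(BJ)/def2-SVP; once the median is added the distance is 0.0 kcal/mol (the sum: 32.9 kcal/mol): within the allowance. This step is itself among the 244 steps counted. This step's barrier is better taken from ωB97M-V/def2-TZVP, which on the same geometries gives 39.9 kcal/mol.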